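In `COC(OC)[C@@H:1](C)[C:7](=O)[CH:3]=[N+:6]=[N-:9]>>COC(OC)[C@@H:1](C)[CH:3]=[C:7]=O.[N:6]#[N:9]`, C1-C3 forms, C1-C7 breaks and C3-N6 breaks. C1 shifts from C7 to the neighbouring C3, and N6 and N9 leave as a neutral molecule of dinitrogen. The single reactant is a diazoketone. Its carbonyl carbon C7 carries the oxygen and two carbon neighbours, C1 on one side and C3 on the other. C3 is the diazo carbon: it bears one hydrogen and is joined to N6, which is joined in turn to the terminal N9, with a formal positive charge on N6 and a formal negative charge on N9. C1 is a saturated stereocentre with one hydrogen, a methyl group and a dimethoxymethyl group, whose carbon holds two methoxy groups as an acetal. What is new in the organic product is the ketene unit: C7-C3 rises to a double bond, C7 now bears just C3 and the oxygen, each through a double bond, and C3 bears C1 and its hydrogen; in the departing dinitrogen, N6-N9 rises to a triple bond. This reaction's class has a card (a summary in numbers, counted over reactions of one class), which rests on 47 reactions of our own computing; each is, as drawn, a Wolff rearrangement; they all start from a diazoketone whose carbonyl carbon is bound to a CH2 group or a saturated CH group. Energies are electronic energies at ωB97M-V/def2-TZVP//B3LYP-D3(BJ)/def2-SVP in the gas phase; a barrier counts from the minimum at the reactant end of the path. With 33.9 kcal/mol as their median, eight of ten of the card's barriers fall between 32.7 kcal/mol and 37.0 kcal/mol. Estimating each member by the median of all the others gives a mean absolute error of 1.4 kcal/mol, and 81% of the members come out within two kcal/mol. For this reaction the estimate, the median of the other members, is 33.9 kcal/mol. Computed for this reaction itself, the barrier is 33.4 kcal/mol. Among the card's barriers this one lies inside the span that holds eight of ten. The estimate missed by 0.5 kcal/mol, too high; that is smaller than the card's mean error of 1.4 kcal/mol. At the saddle point, for C1-C3 eight of ten of the card's reactions have 2.21 Å to 2.28 Å, the card estimates 2.24 Å, and the calculation gives 2.23 Å; for C1-C7 eight of ten of the card's reactions have 1.59 Å to 1.66 Å, the card estimates 1.61 Å, and the calculation gives 1.60 Å; for C3-N6 eight of ten of the card's reactions have 2.09 Å to 2.22 Å, the card estimates 2.15 Å, and the calculation gives 2.17 Å.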